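`c12c(cccc2)cc(cc1)-c1n[c:12](on1)[C@H:3]1[C@@H:4]([C@H:5]([C@@H:7]([C@@H:8]([CH2:6][OH:9])[O:10]1)[OH:2])[OH:11])[OH:1]`

Start with the ring C8-C7-C5-C4-C3-O10, the bit that moves. Here is the whole molecule: `c12c(cccc2)cc(cc1)-c1n[c:12](on1)[C@H:3]1[C@@H:4]([C@H:5]([C@@H:7]([C@@H:8]([CH2:6][OH:9])[O:10]1)[OH:2])[OH:11])[OH:1]`. C3 holds C12 of the oxadiazole, which leads out to a naphthalene unit, while C4, C5 and C7 each hold a hydroxyl and C8 holds a hydroxymethyl arm through C6. What happens here is a tetrahydropyran ring leaving its chair. C6 on C8 is equatorial, O2 on C7 is equatorial, O11 on C5 is equatorial, O1 on C4 is equatorial and C12 on C3 is equatorial in the starting chair. Both energies and geometries were taken from OrbMol v2, which is a neural network potential.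

The forecaster reasoned that a chair with every substituent equatorial was already the comfortable arrangement, so the twist-boat had to lie uphill. The shorter carbon-oxygen bonds around O10 sharpened the torsional strain, the forecaster thought, while the bare ring oxygen removed some eclipsing, and forcing substituents toward axial or flagpole-like positions added further cost. In the gas phase the hydroxyls on C4, C5 and C7 and the arm on C8 seemed decisive: the chair offered them only a weak, strained chain of contacts, whereas the twist-boat could bring some of them closer, let O1 donate to a nitrogen of the oxadiazole and let the arm swing round to a new partner. That partial compensation, in the forecaster's view, kept the end from climbing too far. The top of the barrier was pictured as a half-chair-like or envelope geometry, with several ring torsions flattening at once, hydrogen bonds disrupted and neighbouring oxygen substituents eclipsed. The naphthyl-oxadiazole unit was judged too distant to add anything beyond a modest drag as C3 moved, though it was a mistake to call the whole unit distant, since the oxadiazole is bonded directly to C3.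

Now for what the calculation found. A chair stands at the start and a twist-boat at the end. The ring's puckering amplitude goes from 0.59 Å in the chair to 0.61 Å at the saddle and to 0.73 Å in the twist-boat. Energies are gas-phase electronic energy, counted from the first minimum, except where stated. The path crosses a saddle point 11.0 kcal/mol above the start in electronic energy. The path began from one initial conformer. On the barrier in electronic energy the forecaster said 10.5 kcal/mol, which is 0.5 kcal/mol too low. Thermal corrections give 10.4 kcal/mol as the free energy of activation at 298 K (low modes treated after Grimme). The potential imitates ωB97M-V/def2-TZVPD. The step ends 9.9 kcal/mol above its start in electronic energy. In free energy at 298 K the end lies at 9.1 kcal/mol against the start. The guess for end minus start in electronic energy, 6.0 kcal/mol, turned out 3.9 kcal/mol too low. That leaves a return barrier of 1.1 kcal/mol in electronic energy. H9 is the hydroxyl hydrogen on the arm at C6, and O2 is the hydroxyl oxygen on C7. The distance H9···O2 runs from 2.1 Å through 2.2 Å in the transition structure to 3.2 Å. Other ways out of this chair, and the other chair, were not computed.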